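`CO[C:4](C)=[C:5]=O.COCC[CH:9]=[O:3]`

C4 of the ketene `CO[C:4](C)=[C:5]=O` carries a methoxy group and a methyl group and is joined by a double bond to C5, which bears the ketene oxygen through a second double bond. C9 of the aldehyde `COCC[CH:9]=[O:3]` carries one hydrogen and a methoxyethyl chain and is doubly bonded to O3. Two bonds form in the reaction, C4-C9 and C5-O3. C4-C5 drops to a single bond, and C9-O3 drops to a single bond as well. The product `COCC[C@@H]1OC(=O)[C@@]1(C)OC` is a lactone with a four-membered ring.

From these structures one would expect C5 to be the electrophilic site and the lone pair on O3 to be the most available nucleophile. The forecaster reasoned that O3 should lean toward C5 at the start and that C4 should swing in on C9 only later. The forecaster argued that the methoxy group on C4 would reinforce this sequence through its lone pair. The forecaster expected the methyl group on C4 to delay the closure slightly. The forecaster concluded that C5-O3 should change before C4-C9. Bond formations this unequal should give a path in two stages. The forecaster pictured the oxygen-carbon bond forming first and the carbon-carbon bond then closing on the way down to the lactone. The forecaster judged that the transition state would be central overall. The forecaster reasoned that this ketene and an unactivated aliphatic aldehyde would do nothing special to ease the barrier of an uncatalysed addition.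

The path itself can now be followed from the reactant end. Energies are given in electronic energy at B3LYP-D3(BJ)/def2-SVP in the gas phase, unless something else is named, and a barrier is counted from the complex of the two partners. For the bonds, the charges are IAO charges and the bond orders are of Wiberg's kind, in the IAO basis. The two distances to watch are C4-C9 and C5-O3, and the reactant end of the stretch is the place to begin. 2% into the stretch of the path in which the bonds change, the electronic energy at B3LYP-D3(BJ)/def2-SVP in the gas phase stands at 12.5 kcal/mol above the complex of the two partners; C4-C9 is 2.73 Å long (bond order 0.03), C5-O3 is 2.20 Å long (0.09).

How high is the saddle point that the path has to cross? The calculation gives a 22.9 kcal/mol barrier in electronic energy above the complex of the two partners at B3LYP-D3(BJ)/def2-SVP in the gas phase. Beside it stands a 25.7 kcal/mol barrier in electronic energy above the complex of the two partners at ωB97M-V/def2-TZVP//B3LYP-D3(BJ)/def2-SVP in the gas phase. The blind forecast of 28.0 kcal/mol for the barrier in electronic energy above the complex of the two partners at B3LYP-D3(BJ)/def2-SVP in the gas phase was 5.1 kcal/mol too high.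

Where does this saddle point lie? The transition state lies at 26% of the stretch of the path in which the bonds change. And what do the two new bonds look like there? At the transition state, C4-C9 is less advanced than C5-O3. The blind forecast that the transition state would be central does not hold: judged by how far the bond changes have come, the transition state is early.

The same two distances are worth reading again on the product side of the saddle point, where the ring is closing. 76% into the stretch of the path in which the bonds change, the electronic energy at B3LYP-D3(BJ)/def2-SVP in the gas phase stands at 4.8 kcal/mol above the complex of the two partners; C4-C9 is 1.82 Å long (bond order 0.78), C5-O3 is 1.39 Å long (0.94).

Do the two bonds change together or one after the other? The midpoints of their changes are the marks to compare. C5-O3 reaches half of its change at 26% of the stretch of the path in which the bonds change, and C4-C9 reaches half of its change at 44% of that stretch. Turning to the sequence of the two bonds, the blind forecast that C5-O3 would change before C4-C9 along the path has the numbers leaning in its favour: they put C5-O3 ahead, though not by enough on every measure for a firm call. The forecast that the path would run in two stages does not hold: along the path the bonds change in one stage.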